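`CO[C:8](=[CH2:7])[O:3][CH2:1][C:5](C1CC1)=[CH2:4]`

I start with the bonds. C7-C4 forms. O3-C1 breaks. Those are the one bond made and the one bond cut. Around them the drawn double bonds move over: C8-O3 rises to a double bond, and C1-C5 rises to a double bond. C7-C8 drops to a single bond, and C5-C4 drops to a single bond.

I write the reactant down with its labels: `CO[C:8](=[CH2:7])[O:3][CH2:1][C:5](C1CC1)=[CH2:4]`. C8 carries a methoxy group and the methylene C7. O3 links C8 to C1. C5 carries the cyclopropyl group and the methylene C4. The product is `CO[C:8]([CH2:7][CH2:4][C:5](C1CC1)=[CH2:1])=[O:3]`, a methyl ester with a new chain from C7 to C4.

I count the atoms that take part: C7, C8, O3, C1, C5, C4. At the saddle point these reacting atoms form a ring of six atoms, a chair.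

Now I need an energy, and a convention for it. Here barriers are counted from the reactant at its lowest located minimum; unless something else is named they are given in electronic energy, in the gas phase, at B3LYP-D3(BJ)/def2-SVP. The saddle point and the minima on both sides were optimised at that level; every other level is a single point on those geometries.

How high is the barrier at the geometry's own level? The calculation finds a barrier of 20.0 kcal/mol in electronic energy above the reactant at its lowest located minimum at B3LYP-D3(BJ)/def2-SVP in the gas phase. What does the step give back? The answer is a -36.9 kcal/mol reaction energy in electronic energy between the separate, relaxed molecules of the two sides at B3LYP-D3(BJ)/def2-SVP in the gas phase.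

What does the dispersion term do here? I note that at B3LYP-D3(BJ)/def2-SVP, in electronic energy, the D3(BJ) dispersion term lowers the barrier, counted from the reactant at its lowest located minimum, by 2.3 kcal/mol. With that term left out I get a barrier of 22.3 kcal/mol in electronic energy above the reactant at its lowest located minimum at B3LYP/def2-SVP//B3LYP-D3(BJ)/def2-SVP in the gas phase.

Next I change the basis set, and on the same geometries I obtain a barrier of 20.1 kcal/mol in electronic energy above the reactant at its lowest located minimum at B3LYP/6-31G(d)//B3LYP-D3(BJ)/def2-SVP in the gas phase. As for the shift, going from B3LYP-D3(BJ)/def2-SVP to B3LYP/6-31G(d)//B3LYP-D3(BJ)/def2-SVP, in electronic energy in the gas phase, moves the barrier, counted from the reactant at its lowest located minimum, by 0.2 kcal/mol, which counts as about the same.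

I keep that basis set and take another level, which returns a barrier of 25.0 kcal/mol in electronic energy above the reactant at its lowest located minimum at M06-2X/6-31G(d)//B3LYP-D3(BJ)/def2-SVP in the gas phase. Against the geometry's own level, going from B3LYP-D3(BJ)/def2-SVP to M06-2X/6-31G(d)//B3LYP-D3(BJ)/def2-SVP, in electronic energy in the gas phase, raises the barrier, counted from the reactant at its lowest located minimum, by 5.1 kcal/mol.

Two levels remain. For the one, going from B3LYP-D3(BJ)/def2-SVP to PBE0-D3(BJ)/def2-SVP//B3LYP-D3(BJ)/def2-SVP, in electronic energy in the gas phase, raises the barrier, counted from the reactant at its lowest located minimum, by 2.9 kcal/mol. For the other, going from B3LYP-D3(BJ)/def2-SVP to ωB97X-D/6-311+G(d,p)//B3LYP-D3(BJ)/def2-SVP, in electronic energy in the gas phase, raises the barrier, counted from the reactant at its lowest located minimum, by 4.0 kcal/mol.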